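`CC(C)(C)[C:2]1=[CH:5][C@H:4](C)[S:9](=O)(=O)[CH2:3]1>>CC(C)(C)[C:2](/[CH:5]=[CH:4]/C)=[CH2:3].O=[S:9]=O`

`CC(=O)[C:2]1=[CH:5][C@H:4](C)[S:9](=O)(=O)[CH2:3]1>>CC(=O)[C:2](/[CH:5]=[CH:4]/C)=[CH2:3].O=[S:9]=O`

Read from left to right, both reactions drawn here are of one class: each is a cheletropic loss of sulfur dioxide from a 3-sulfolene to a diene.

The tert-butyl member and the acetyl member share the same ring and the same bond changes within it. Each starts from a five-membered ring of four carbons and one sulfur. In that ring S9 carries two oxygens and is bonded to C3, a methylene carbon, and to C4, a stereocentre bearing a methyl group and one hydrogen. C4 is bonded to C5, and C5 is joined by a double bond to C2, which is bonded to C3 and so closes the ring. Two bonds break, C4-S9 and C3-S9, and no new bond joins atoms that were apart. C4-C5 rises to a double bond, C2-C3 rises to a double bond, and C5-C2 drops to a single bond. The one group that is changed stands on C2: a tert-butyl group in the tert-butyl member, an acetyl group in the acetyl member. Neither breaking bond touches C2; it is next to C3, an atom that loses its bond to sulfur. The products of each member are sulfur dioxide, which holds S9, and an open-chain diene running from C3 through C2 and C5 to C4, with the double bond at C4-C5 drawn trans.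

Both members' barriers are counted from the reactant at its lowest located minimum; all barriers here are electronic energies from one level, B3LYP-D3(BJ)/def2-SVP; a gap is called only where it is larger than 1.0 kcal/mol; each structure is the one optimised in the gas phase, and the solvent model is laid on it by a single point.

The tert-butyl member's barrier stands at 20.5 kcal/mol and the acetyl member's at 19.2 kcal/mol in the gas phase: the acetyl member has the lower one, by 1.3 kcal/mol.

In a conductor-like polarizable continuum model of acetonitrile the barrier is 21.3 kcal/mol for the tert-butyl member and 20.5 kcal/mol for the acetyl member; with 0.8 kcal/mol between the two, the barriers are too close to call.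

The barriers move by +0.8 kcal/mol for the tert-butyl member and by +1.3 kcal/mol for the acetyl member between the gas phase and the conductor-like model of acetonitrile; the gap between the two, counted as the acetyl member's barrier less the tert-butyl member's, changes from -1.3 kcal/mol to -0.8 kcal/mol, by 0.5 kcal/mol.

Taking the counted pairs of the class together, 397 pairs of 293 reactions, the sizes of the moves have these medians: 0.9 kcal/mol for a barrier, 0.7 kcal/mol for a gap; for eight of ten gaps the move is 1.5 kcal/mol or less; the order that is called in the gas phase, in 225 pairs, stands in the conductor-like model of acetonitrile in 173, is turned round in 1 and is too close to call in 51; this pair is among those counted.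

With a further pair of the class in view, take the gap in the gas phase as the estimate of the gap in the conductor-like model of acetonitrile, usually to within 1.5 kcal/mol; a barrier by itself moves by 0.9 kcal/mol in the median, more than a gap (0.7 kcal/mol) but less than twice as far; none of these numbers says how accurate the continuum model is.

The gap of this pair moves by 0.5 kcal/mol, which lies within the 1.5 kcal/mol of eight in ten; the order of the two is called in the gas phase and too close to call in the conductor-like model of acetonitrile.

How often such an estimate holds was counted on some computed cases of the class; for further cases it may hold less often.

On the same geometries the more reliable ωB97M-V/def2-TZVP gives gas-phase barriers of 34.4 kcal/mol for the tert-butyl member and 32.9 kcal/mol for the acetyl member.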